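How long is the one breaking bond at the top of this step, and how high is that top?

I start from the drawing: `C[C:3]1=[CH:1][S:8][C@H:2]1c1ccc([N+](=O)[O-])cc1>>C/[C:3]([CH:1]=[S:8])=[CH:2]\c1ccc([N+](=O)[O-])cc1`.

As drawn, from left to right, this step is a four-electron ring opening of a 2H-thiete.

I read the left side. The ring there holds four atoms, one of them sulfur. C3 carries the methyl group and a double bond to C1. C1 carries one hydrogen and is bonded to S8. S8 is bonded to C2. C2 carries one hydrogen and the nitrophenyl group, and it closes the ring to C3.

Now the right side. The ring is gone. S8-C2 breaks. No other bond is drawn as broken, and none is drawn as new. S8-C1 rises to a double bond. C3-C2 rises to a double bond. C1-C3 drops to a single bond.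

That gives me my questions. How much does S8-C2 stretch? Do the other three bonds keep pace with it? Which end of the breaking bond takes up electrons?

I begin with the length. The optimised reactant has S8-C2 at 1.90 Å at the reactant end of the path. Moving along the path, the calculation has S8-C2 at 2.51 Å at the transition state.

Length alone leaves the progress open, and I need a measure for that. Here, bond orders are Wiberg bond orders in the IAO basis and charges are IAO charges, at B3LYP-D3(BJ)/def2-SVP.

How far has the breaking bond come? S8-C2 stands at 53% of its change in bond order at the transition state. The bond still carries a bond order of 0.51 for S8-C2. For the other three bonds I read a bond order of 1.36 for S8-C1, a bond order of 1.23 for C3-C2 and a bond order of 1.56 for C1-C3.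

Where does this place the top between the two ends? The saddle point is central. Is there a stop on the way? The path has a single stage.

Next, the electrons. I compare each end of the breaking bond across the path. The sulfur end shows S8 with a charge of 0.10 e at the reactant end of the path and S8 with a charge of -0.06 e at the transition state. The carbon end shows C2 with a charge of -0.15 e at the reactant end of the path and C2 with a charge of -0.05 e at the transition state.

Now I turn to the height, and I fix the convention: unless the sentence names something else, read every energy as electronic energy at ωB97M-V/def2-TZVP on geometries from B3LYP-D3(BJ)/def2-SVP in the gas phase and every barrier as measured from the minimum at the reactant end of the path.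

The climb comes out as a 28.0 kcal/mol barrier at ωB97M-V/def2-TZVP//B3LYP-D3(BJ)/def2-SVP in the gas phase, in electronic energy, above the minimum at the reactant end of the path.

What does a continuum of acetonitrile do to the climb? The barrier, counted from the reactant at its lowest located minimum, falls by 1.5 kcal/mol on the way from the gas phase into the SMD (solvation model based on density) continuum model of acetonitrile, at B3LYP-D3(BJ)/def2-SVP, in electronic energy.

Where does the step end? The calculation closes it with a 1.1 kcal/mol reaction energy at ωB97M-V/def2-TZVP//B3LYP-D3(BJ)/def2-SVP in the gas phase, in electronic energy, between the minima at the two ends of the path.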